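Groups on the reacting atoms, from the drawing `CO[C:8]1=[CH:1][C@H:5](c2ccoc2)[C:9]1=O>>CO[C:8](/[CH:1]=[CH:5]\c1ccoc1)=[C:9]=O`: C8 carries a methoxy group through its oxygen, C1 carries one hydrogen, C5 carries one hydrogen and a furan ring, and C9 is a carbonyl carbon.

The step drawn here, read from left to right, is an electrocyclic ring opening of a cyclobutenone to a vinylketene.

The molecule on the left is a four-membered ring of C8, C1, C5 and C9, with a double bond between C8 and C1 and a ketone at C9. C5 is its one stereocentre, and the furan ring is joined to C5 through a ring carbon that is not next to the furan oxygen. The molecule on the right is an open chain. Its ketene unit has C9 as the central carbon, double-bonded to C8 on one side and to its oxygen on the other. C8 is the substituted end of that unit and is attached to the alkene between C1 and C5. That alkene is drawn with C8 and the furan ring cis to each other, and C5 is no stereocentre here. C9-C5 breaks, and no new bond joins a pair of atoms that were unbonded on the left. C9-C8 rises to a double bond, C1-C5 rises to a double bond, and C8-C1 drops to a single bond.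

The comparison is of electronic energies in the gas phase; each reaction energy is taken between the minima at the two ends of the path; both levels are run on one set of geometries, from B3LYP-D3(BJ)/def2-SVP. This step's reaction energy is 9.3 kcal/mol at B3LYP-D3(BJ)/def2-SVP and 7.0 kcal/mol at B3LYP-D3(BJ)/def2-TZVP: a shift of -2.3 kcal/mol. For this class (127 counted steps), the median shift is -1.7 kcal/mol, with eight of ten between -2.2 kcal/mol and -1.0 kcal/mol; among those counted, this step lies under that span. With a further step of this class in hand, the estimate of the reaction energy at B3LYP-D3(BJ)/def2-TZVP is the value at B3LYP-D3(BJ)/def2-SVP less 1.7 kcal/mol, usually to within 0.7 kcal/mol, that span's farthest reach from its median; it is the shift's spread that the margin measures: how near either level comes to the true value is another matter. For this step the rule yields 9.3 kcal/mol less 1.7 kcal/mol, that is 7.6 kcal/mol, where B3LYP-D3(BJ)/def2-TZVP gives 7.0 kcal/mol; the difference, 0.6 kcal/mol, is inside the margin; taken over unchanged, the value at B3LYP-D3(BJ)/def2-SVP would lie 2.3 kcal/mol from the one at B3LYP-D3(BJ)/def2-TZVP; a step beyond the span's end nearer the median can still lie inside the margin, which is the span's longer side.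

How often such an estimate holds was counted on some computed cases of the class; for further cases it may hold less often.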